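`CO[C@@H:3]1[C:8](=O)[CH:5]=[C:7]1O[Si](C)(C)C>>CO/[CH:3]=[C:7](/O[Si](C)(C)C)[CH:5]=[C:8]=O`

`CO[C@H:3]1[C:8](=O)[CH:5]=[C:7]1c1cc(F)cc(F)c1>>CO/[CH:3]=[C:7](/c1cc(F)cc(F)c1)[CH:5]=[C:8]=O`

Taken from left to right as drawn, the one reaction is an electrocyclic ring opening of a cyclobutenone to a vinylketene and so is the other.

In the trimethylsiloxy member and in the 3,5-difluorophenyl member alike, the left-hand side is a four-membered ring that holds a ketone and carries a methoxy group. Its carbons are C3, which bears the methoxy group and a hydrogen; C8, the carbonyl carbon; C5, which bears a hydrogen; and C7. C5 and C7 share the ring's carbon-carbon double bond, and C7 is joined to C3 by a single bond. The right-hand side of each reaction is an open chain that runs from C3 through C7 and C5 to C8, with the methoxy group on C3 and the oxygen on C8. C8-C3 breaks. C7-C3 rises to a double bond. C8-C5 also rises to a double bond, and on the right-hand side C8 has one double bond to C5 and one to its oxygen. C5-C7 drops to a single bond. The changed group stands on C7: a trimethylsiloxy group, attached through oxygen, in the one member, and a 3,5-difluorophenyl group, attached through a ring carbon, in the other. On each side of both reactions it sits directly on C7, an atom whose bonds change, and C3 and C5 are the neighbours of C7. The silicon and the two fluorine atoms stand further off, beyond the atom that joins each group to C7.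

One definition serves both members: right-hand side less left-hand side, taken between the reactant and the product, each at its lowest located minimum; the reaction energies compared are electronic ones, for the gas phase; two reaction energies within 1.0 kcal/mol of each other are too close to call; otherwise the more negative one is named as the lower; reactants and products keep the structures optimised at B3LYP-D3(BJ)/def2-SVP, at whichever level their energy is computed.

For the reaction energy at M06-2X/def2-TZVP the calculation returns 2.8 kcal/mol for the trimethylsiloxy member and -4.7 kcal/mol for the 3,5-difluorophenyl member: a difference of 7.5 kcal/mol, and the 3,5-difluorophenyl member lies lower.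

The trimethylsiloxy member has a reaction energy of 5.5 kcal/mol at ωB97M-V/def2-TZVP, the 3,5-difluorophenyl member one of -2.5 kcal/mol; the difference comes to 8.0 kcal/mol, and the lower value belongs to the 3,5-difluorophenyl member.

The difference, the 3,5-difluorophenyl member's reaction energy less the trimethylsiloxy member's, is itself a reaction energy: that of a formal exchange, the 3,5-difluorophenyl member's reaction run forwards and the trimethylsiloxy member's run backwards.

Between M06-2X/def2-TZVP and ωB97M-V/def2-TZVP the shifts in reaction energy are +2.7 kcal/mol for the trimethylsiloxy member, +2.2 kcal/mol for the 3,5-difluorophenyl member; the difference was -7.5 kcal/mol and becomes -8.0 kcal/mol: a change of 0.5 kcal/mol.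

From 307 reactions of this class 350 pairs were formed and counted: by size, reaction energies shift by 2.4 kcal/mol in the median and differences change by 0.3 kcal/mol; eight in ten differences change by no more than 0.6 kcal/mol; of 247 pairs with a lower member at M06-2X/def2-TZVP, that member is still the lower at ωB97M-V/def2-TZVP in 229, the other one in none, and the call is too close in 18; that count includes this pair.

Looking ahead to the next pair of this class, estimate the difference at ωB97M-V/def2-TZVP by the one at M06-2X/def2-TZVP; eight times out of ten the two lie within 0.6 kcal/mol; in 229 of the 247 ranked pairs the lower member stays the same; single reaction energies are shifted at least twice as much, 2.4 kcal/mol against 0.3 kcal/mol in the median; the accuracy of either level is not what these counts test.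

Carried over unchanged, this pair's difference would be off by 0.5 kcal/mol, within the 0.6 kcal/mol allowed; at M06-2X/def2-TZVP as at ωB97M-V/def2-TZVP, the lower reaction energy belongs to the 3,5-difluorophenyl member.

How often such an estimate holds was counted on some computed cases of the class; for further cases it may hold less often.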